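`F[C:1]F.C[SiH3:4]`

Two fluorine atoms are the sole substituents on C1, and a methyl group sits on Si4 beside two hydrogens and H4, in the step as drawn: `F[C:1]F.C[SiH3:4]>>C[SiH2:4][CH:1](F)F`. As drawn, from left to right, this step is an insertion of a singlet carbene into the Si-H bond of a hydrosilane. On the left stand two separate molecules: difluorocarbene, with C1 as its divalent carbon, and methylsilane, with four single bonds at silicon. On the right stands one molecule, difluoromethyl(methyl)silane. Two bonds are new on the product side: C1-Si4 forms, joining the carbene carbon to silicon, and C1-H4 forms. One bond is gone: Si4-H4 breaks, and H4 passes from silicon to C1. C1, with two neighbours on the left, has four on the right: two fluorine atoms, Si4 and the former H4. Si4 has four neighbours on each side, with C1 on the right in the place of H4. The energies are electronic, in the gas phase; only the level of the energy changes: the geometries are those of B3LYP-D3(BJ)/def2-SVP; each reaction energy is taken between the separate, relaxed molecules of the two sides. At B3LYP/def2-SVP this step's reaction energy is -57.2 kcal/mol; at B3LYP-D3(BJ)/def2-SVP it is -60.0 kcal/mol, a shift of -2.8 kcal/mol. Over 39 counted steps of this class, the shift has a median of -6.7 kcal/mol, eight of ten from -8.3 kcal/mol to -5.0 kcal/mol; among those counted, this step lies over that span. Given a further step of the class, the reaction energy at B3LYP-D3(BJ)/def2-SVP is estimated as the one at B3LYP/def2-SVP less 6.7 kcal/mol, with a margin of 1.7 kcal/mol (how far the span above reaches from its median); the margin is on the shift between the two levels alone, not on how accurate either level is. Worked on this step, -57.2 kcal/mol less 6.7 kcal/mol makes -63.9 kcal/mol, against -60.0 kcal/mol at B3LYP-D3(BJ)/def2-SVP; the difference, 3.9 kcal/mol, is outside the margin.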